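A: First thought on seeing `COC(=O)[C:1]1=[C:8](C(F)(F)F)[C@H:4]2[C:10](=O)[O:9][C@@H:11]1[C:5](Cl)=[CH:2]2>>O=[C:10]=[O:9].COC(=O)[c:1]1[cH:11][c:5](Cl)[cH:2][cH:4][c:8]1C(F)(F)F`: a lactone bridge spans C4 and C11, and on the right the carbon ring stands as a benzene ring.

B: What is the step, as drawn?

A: As drawn, from left to right, this step is a retro-Diels-Alder loss of carbon dioxide from the bicyclic adduct of a 2-pyrone and an alkyne.

B: Read me the atoms. What leaves, and what stays?

A: Two bonds break, C4-C10 and C11-O9, and C10 and O9 leave with the carbonyl oxygen as carbon dioxide. The carbon ring stays behind. C1 bears the ester group, C8 the trifluoromethyl group and C5 the chlorine.

B: Before any number, what did the forecaster make of that?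

A: The forecaster reasoned that the two bonds would go in one concerted but unsymmetrical event. It argued that the carbon-oxygen bond of the bridge would be the weaker and more polar one.

B: And how did that lead to the two lengths?

A: The forecaster expected C11-O9 to be the more advanced bond at the transition state. It reasoned that C4-C10 would stretch further, since a carbon-carbon bond should need more stretch before it could count as broken.

B: The position of the transition state along the path?

A: The forecaster pictured a strong pull toward products from the new benzene ring and the release of carbon dioxide. It concluded that the transition state would be central, with both bonds stretched.

B: The height of the barrier?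

A: The forecaster reasoned that the ester group, the trifluoromethyl group and the chlorine would pull density from the forming ring. It expected them to keep the barrier from being very low.

B: Then the calculation. On what footing do the energies stand?

A: Unless something else is named, an energy here is an electronic energy at PBE0-D3(BJ)/def2-SVP on geometries from B3LYP-D3(BJ)/def2-SVP in the gas phase, and a barrier is counted from the minimum at the reactant end of the path.

B: How far apart do the two ends lie?

A: The calculation arrives at a reaction energy in electronic energy between the minima at the two ends of the path at PBE0-D3(BJ)/def2-SVP//B3LYP-D3(BJ)/def2-SVP in the gas phase that comes to -45.9 kcal/mol.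

B: And the climb?

A: The computed path has a barrier of 20.1 kcal/mol in electronic energy above the minimum at the reactant end of the path at PBE0-D3(BJ)/def2-SVP//B3LYP-D3(BJ)/def2-SVP in the gas phase. The blind forecast of 27.0 kcal/mol for the barrier in electronic energy above the minimum at the reactant end of the path at PBE0-D3(BJ)/def2-SVP//B3LYP-D3(BJ)/def2-SVP in the gas phase came out 6.9 kcal/mol too high.

B: Now the bridge. What holds it in the starting structure?

A: The lactone bridge is held by C4-C10 at 1.55 Å at the reactant end of the path and C11-O9 at 1.45 Å.

B: And once the molecule stands at the top of the climb?

A: The optimised structure has C4-C10 at 1.81 Å at the transition state. The forecast of 2.25 Å for C4-C10 came out 0.44 Å too long. Its partner in the bridge shows C11-O9 at 1.88 Å. The forecast of 2.10 Å for C11-O9 came out 0.22 Å too long.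

B: Does anything stand between the two ends of the path?

A: The path has a single stage.

B: What of the carbon ring at the top, and of the leaving unit?

A: Charges are IAO charges and bond orders are Wiberg bond orders in the IAO basis, at B3LYP-D3(BJ)/def2-SVP. Around C4 the ring has C4-C2 with a bond order of 1.11 at the transition state and C4-C8 with a bond order of 1.13. Around C11 it has C5-C11 with a bond order of 1.14 and C11-C1 with a bond order of 1.14. The two double bonds of the bicycle appear as C2-C5 with a bond order of 1.65 and C8-C1 with a bond order of 1.58. In the leaving unit stands O9-C10 with a bond order of 1.42.

B: And the bridge bonds themselves?

A: The bond order of C4-C10 at the transition state, 0.58, is larger than that of C11-O9, 0.47. C4-C10 has covered 35% of the way to its product bond order at the transition state, and C11-O9 has covered 48% of the way to its product bond order.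

B: Read as a pair?

A: The two breaking bonds have made 41% of their change in bond order on average. The calculation also has a synchronicity of 0.85 at the transition state.

B: And the place of the transition state on the path?

A: The blind forecast that the transition state would be central holds: the transition state is central.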